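Let us start with what is drawn on the board. To fix names, partner A is `[H]/[N:5]=[C:8](/[C-:3]=[NH2+:2])C(C)(N)N`, which bears N2, C3, N5 and C8, and partner B is `[H][H]`, which bears Ha and Hb. In `[H]/[N:5]=[C:8](\C(C)(N)N)[C-:3]=[NH2+:2]` the carbon C3 carries a formal negative charge and sits between C8 and the positively charged nitrogen N2. C8 is doubly bonded to the imine nitrogen N5 and also holds a quaternary carbon with a methyl group and two amino groups. The whole step reads `[H]/[N:5]=[C:8](\C(C)(N)N)[C-:3]=[NH2+:2].[H][H]>>CC(N)(N)/[C:8](=[CH:3]\[NH2:2])[NH2:5]`.

Which bonds have to change? C3-Hb forms, N5-Ha forms, and Ha-Hb breaks. C3, C8 and N5 together with the two hydrogens make a ring of five reacting atoms.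

What would one expect from the structures alone? The forecaster reasoned that N5 would take Ha as a proton through its lone pair, while it pictured C3 accepting Hb with hydridic character. The forecaster thought the transfer to nitrogen was the easier part, so it expected N5-Ha to be the shorter and further formed of the two new bonds. The forecaster argued that the polarised ends should ease the climb, yet it expected the bond between the hydrogens to be largely broken at the top and the climb to stay costly.

Now the geometry at the top. The calculation gives lengths of 1.58 Å for C3-Hb and 1.59 Å for N5-Ha and 0.90 Å for Ha-Hb at the transition state. On the contact at carbon: the forecast of 1.55 Å for C3-Hb came out 0.03 Å too short, which counts as a hit. On the contact at nitrogen: the forecast of 1.35 Å for N5-Ha came out 0.24 Å too short.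

How far has each bond come? A word on definitions: the charges are IAO charges and the bond orders are of Wiberg's kind, in the IAO basis, at B3LYP-D3(BJ)/def2-SVP. By that count C3-Hb stands at 34% of its change in bond order at the transition state, and N5-Ha stands at 26% of its change in bond order. For the bond between the hydrogens, Ha-Hb stands at 42% of its change in bond order. That bond is less broken at the top than the forecaster expected. On the question of which new bond has come further: the blind forecast that N5-Ha would be further along than C3-Hb at the transition state has the numbers leaning against it: they put C3-Hb ahead, though not by enough on every measure for a firm call. As for the place of the top on the path, the saddle point is early.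

Which way do electrons move between the two? The calculation finds that partner B has given up 0.07 e of charge at the transition state.

Then the energies, and the convention for them: what follows is electronic energy at ωB97M-V/def2-TZVP on geometries from B3LYP-D3(BJ)/def2-SVP in the gas phase wherever nothing else is named, with each barrier counted from the complex of the two partners. How high is the climb? The calculation gives a barrier of 24.6 kcal/mol in electronic energy above the complex of the two partners at ωB97M-V/def2-TZVP//B3LYP-D3(BJ)/def2-SVP in the gas phase. Where does the step end? The calculation gives a reaction energy of -55.9 kcal/mol in electronic energy between the minima at the two ends of the path at ωB97M-V/def2-TZVP//B3LYP-D3(BJ)/def2-SVP in the gas phase. On the height of the climb: the blind forecast of 28.0 kcal/mol for the barrier in electronic energy above the complex of the two partners at ωB97M-V/def2-TZVP//B3LYP-D3(BJ)/def2-SVP in the gas phase came out 3.4 kcal/mol too high.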